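Exam question: which bonds between the labelled atoms have to be made and broken in `CC[C@@:8]1(c2ccccc2Cl)[CH2:2][C:6](=O)[O:4]1>>CC[C:8](c1ccccc1Cl)=[O:4].O=[C:6]=[CH2:2]`, and what is each molecule on the two sides?

The step drawn here, read from left to right, is a [2+2] cycloreversion of a beta-lactone to a ketene and a carbonyl compound.

Answer: C2-C8 and O4-C6 are the two bonds that break. C2-C6 rises to a double bond and C8-O4 rises to a double bond, each between atoms already joined in the reactant. The left side is one molecule, the beta-lactone `CC[C@@:8]1(c2ccccc2Cl)[CH2:2][C:6](=O)[O:4]1`, with a four-membered ring. Within that ring, C6 is the carbonyl carbon, bonded to O4 as the ester oxygen of the lactone and to C2, a methylene group. C8 is the ring carbon joined to both C2 and O4; it is a quaternary stereocentre and carries an ethyl group and an aromatic ring with a chlorine ortho to the point of attachment. The right side is two molecules. One is the ketone `CC[C:8](c1ccccc1Cl)=[O:4]`, in which C8-O4 is the carbonyl group, so C8 is a trigonal carbon and the stereocentre of the reactant is gone. The other is ketene, `O=[C:6]=[CH2:2]`, with C2 as its methylene end and C6 as the carbon that bears the oxygen of the former lactone carbonyl.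

Each reaction energy is the difference between the separate, relaxed molecules of the two sides: what the product side has, less what the reactant side has; throughout this class one molecule becomes two; the level is B3LYP-D3(BJ)/def2-SVP in the gas phase, for geometries and harmonic frequencies too; 298.15 K, every species an ideal gas at 1 atm. This step's reaction energy is 30.9 kcal/mol in electronic energy and 12.6 kcal/mol in free energy: a correction of -18.3 kcal/mol. The entropy term alone comes to -14.6 kcal/mol: two molecules move and turn freely where one did, and what was vibration is now free motion; the remaining -3.7 kcal/mol of the correction comes from zero-point energy and thermal enthalpy. Over all 8,144 computed steps in which one molecule becomes two, whatever their class, none larger than 24 non-hydrogen atoms, the median of the corrections is -15.1 kcal/mol and four in five fall between -17.1 kcal/mol and -13.3 kcal/mol; where no class is known, take 15.1 kcal/mol off the electronic reaction energy and keep a margin of 2.0 kcal/mol. That margin comes from the steps counted, most of which lose a small molecule, and does not hold for every class: many steps that split a molecule take off about 18 kcal/mol. In this class by itself 167 steps are counted: a median correction of -17.5 kcal/mol, with four in five from -18.4 kcal/mol to -16.9 kcal/mol; the step told here stands inside that range. The class's rule gives a further step's reaction energy in free energy as its electronic reaction energy less 17.5 kcal/mol, give or take 0.9 kcal/mol (how far that range reaches from its median); the two margins come from how far the corrections scatter; the error of the level itself is in neither. Worked on this step, the rule by the count of molecules gives 15.8 kcal/mol; computed: 12.6 kcal/mol; 3.2 kcal/mol apart, outside the count's margin of 2.0 kcal/mol. By the class's rule the estimate is 30.9 kcal/mol less 17.5 kcal/mol, or 13.4 kcal/mol: a gap of 0.8 kcal/mol to the computed 12.6 kcal/mol, inside that rule's margin of 0.9 kcal/mol; here the class's rule comes nearer.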